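Look at what sits on the reacting atoms in this drawing: `c1([C@@H](c2ccncc2)N2CCCCC2)ccc2ccoc2[c:5]1[O-:3].C[CH2:8][Br:6]>>c12c([c:5]([O:3][CH2:8]C)c([C@H](N3CCCCC3)c3ccncc3)cc1)occ2.[Br-:6]`. In the substrate, O3 bears the negative charge and is bonded to C5, a carbon of the six-membered ring of a fused ring system. One ring neighbour of C5 carries the furan oxygen. The other carries the stereocentre, which holds a pyridine ring and the nitrogen of a piperidine ring. In the bromoethane, C8 is a methylene carbon with a methyl group on one side and Br6 on the other. Between the two sides of the drawing, O3-C8 forms and C8-Br6 breaks, and Br6 stands on the right as bromide.

What happens here is a displacement of halide from an alkyl halide by an aryloxide.

How high is the barrier of this step? Which kind of energy is it quoted in, and from which reference is it counted? How far apart do the resulting numbers lie?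

For the numbers that follow, the measure is gas-phase electronic energy, from the separate molecules, unless noted. Both geometries and energies stem from the neural network potential OrbMol v2. The bare count gives the step a 3.9 kcal/mol barrier, in electronic energy, above the separated molecules. The path was followed from a single starting conformer.

Now the vibrations come in. The treatment of low modes after Grimme gives each vibration an entropy between that of a harmonic oscillator and that of a free rotor, closer to the rotor the softer the vibration, while zero-point energy and enthalpy stay harmonic. The barrier counted from the isolated molecules climbs by 12.8 kcal/mol when free energy (low modes after Grimme, 1 atm and 298 K) takes the place of electronic energy. The step then has a 16.7 kcal/mol barrier, in free energy, above the isolated molecules.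

From where is the barrier counted? The substrate and the bromoethane can be taken apart, or as the pair that they form. Taken as the pair, the two face a 15.6 kcal/mol barrier, in electronic energy, above the complex of the two partners. Counting from the complex of both partners instead of the isolated molecules puts 11.7 kcal/mol on the electronic barrier. The same saddle point, in the other kind of energy, has a 16.1 kcal/mol barrier, in free energy, above the complex of the two partners. The potential was fitted to ωB97M-V with def2-TZVPD.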